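`C[Si](C)(C)O[C:6](C)(C)[C:3](=O)[N:1]=[N+:4]=[N-:7]>>C[Si](C)(C)O[C:6](C)(C)[N:1]=[C:3]=O.[N:4]#[N:7]`

`CC(C)C[C:6](C)(C)[C:3](=O)[N:1]=[N+:4]=[N-:7]>>CC(C)C[C:6](C)(C)[N:1]=[C:3]=O.[N:4]#[N:7]`

One class holds both reactions shown: taken from left to right as drawn, either one is a Curtius rearrangement.

Only the group on C6 differs between the two reactions: the trimethylsiloxy member carries a trimethylsiloxy group there, whose oxygen is bonded to C6 and to a silicon bearing three methyl groups, and the isobutyl member carries an isobutyl group, whose methylene carbon is bonded to C6 and to a carbon bearing two methyl groups and one hydrogen. The left-hand side of each member is a single molecule, an acyl azide, in which the carbonyl carbon C3 is bonded to C6 and to N1, the end of the chain N1, N4, N7. The right-hand side holds two molecules: an isocyanate, in which N1 is bonded to C6 and to C3, and molecular nitrogen, which consists of N4 and N7. The new bond is C6-N1; C6-C3 and N1-N4 are gone. C3-N1, single on the left-hand side, is double on the right-hand side, and N4-N7, double on the left-hand side, is triple on the right-hand side. On both sides the changed group stands directly on C6, one of the atoms whose bonds change.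

Reactants and products keep the structures optimised at B3LYP-D3(BJ)/def2-SVP, where their harmonic frequencies are computed as well; either member's reaction energy is a difference between the separate, relaxed molecules of the two sides: right-hand side less left-hand side; the level B3LYP-D3(BJ)/def2-SVP and the gas phase are common to the four reaction energies; lower means further towards the negative; at 1.0 kcal/mol or less apart, two reaction energies are too close to call; the conditions behind a free energy are an ideal gas at 1 atm for each molecule, and 298.15 K; two product molecules have more free motion than the one reactant had, and only the free energy counts that gain of entropy. The trimethylsiloxy member has a reaction energy of -48.6 kcal/mol in electronic energy, the isobutyl member one of -44.9 kcal/mol; the difference comes to 3.7 kcal/mol, and the lower value belongs to the trimethylsiloxy member. In free energy, -61.3 kcal/mol is computed as the reaction energy of the trimethylsiloxy member, -58.1 kcal/mol as that of the isobutyl member: the trimethylsiloxy member is lower in reaction energy by 3.2 kcal/mol. The isobutyl member's reaction energy less the trimethylsiloxy member's equals the energy of an exchange on paper, in which the isobutyl member's reaction runs forwards and the trimethylsiloxy member's backwards. The step from electronic energy to free energy changes the reaction energy of the trimethylsiloxy member by -12.7 kcal/mol and that of the isobutyl member by -13.2 kcal/mol; the difference between the two changes by 0.5 kcal/mol, from +3.7 kcal/mol to +3.2 kcal/mol. For 297 pairs from 203 reactions of the class, the median sizes are 12.7 kcal/mol for the shift of a reaction energy and 0.4 kcal/mol for the change of a difference; in eight pairs out of ten the change stays at 0.8 kcal/mol or less; a lower member is named in electronic energy in 148 pairs; in free energy that member stays lower in 126, gives way in none, and the call is too close in 22; that count includes this pair. For one more pair from the class, estimate the difference in free energy by the one in electronic energy; eight times out of ten the two lie within 0.8 kcal/mol; in 126 of the 148 ranked pairs the lower member stays the same; single reaction energies are shifted at least twice as much, 12.7 kcal/mol against 0.4 kcal/mol in the median; the accuracy of the harmonic treatment is not what these counts test. Carried over unchanged, this pair's difference would be off by 0.5 kcal/mol, within the 0.8 kcal/mol allowed; and the trimethylsiloxy member keeps the lower reaction energy from electronic energy to free energy.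

How often such an estimate holds was counted on some computed cases of the class; for further cases it may hold less often.

The electronic reaction energies are better taken from ωB97M-V/def2-TZVP, which on the same geometries gives -58.6 kcal/mol for the trimethylsiloxy member and -54.3 kcal/mol for the isobutyl member.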